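`CC(C)[C:7]([CH:6]=[CH2:1])=[O:3].C1[CH:2]=[CH:5]1`

One position varies in this series: the group on C7, the carbonyl carbon of an enone. Four groups are tried there, isopropyl, 2-furyl, vinyl and cyclopropyl, and they give the ketones `C=CC(=O)C(C)C`, `C=CC(=O)c1ccco1`, `C=CC(=O)C=C` and `C=CC(=O)C1CC1`. Each ketone meets the same partner, the cyclopropene `C1=CC1`. The isopropyl member stands here for the reaction of all four: `CC(C)[C:7]([CH:6]=[CH2:1])=[O:3].C1[CH:2]=[CH:5]1>>CC(C)[C:7]1=[CH:6][CH2:1][C@H:2]2C[C@H:5]2[O:3]1`.

Two bonds form, C1-C2 and O3-C5, and none breaks as drawn. The terminal methylene carbon C1 joins one alkene carbon of the three-membered ring, C2, and the carbonyl oxygen O3 joins the other, C5. C6-C7 rises to a double bond, and C1-C6, C7-O3 and C2-C5 each drop to a single bond. In all four members the reacting atoms form a ring of six atoms at the transition state. The drawn product contains a six-membered ring with one oxygen, made up of O3, C7, C6, C1, C2 and C5, and this ring is fused to the three-membered ring of the partner.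

The varied group sits on C7, one bond from O3 and one bond from C6. C7 is an end of neither new bond. As drawn, the groups fall into two pairs. In the isopropyl and cyclopropyl members, C7 carries a saturated carbon, which in the cyclopropyl member belongs to a three-membered ring. In the 2-furyl and vinyl members, C7 carries a carbon with a double bond, which in the 2-furyl member belongs to a five-membered ring with its own oxygen. Three questions are open. How high is the barrier for each group? Does the reaction energy shift from group to group? How long are the two new bonds at the transition state, and what charges do the atoms of one of them carry?

The barriers come next. What follows is electronic energy at ωB97M-V/def2-TZVP on geometries from B3LYP-D3(BJ)/def2-SVP in the gas phase wherever nothing else is named, with each barrier counted from the separated molecules. Setting two of the groups side by side, the barrier in electronic energy above the separated molecules at ωB97M-V/def2-TZVP//B3LYP-D3(BJ)/def2-SVP in the gas phase for the isopropyl member, 11.4 kcal/mol, and that for the 2-furyl member, 11.1 kcal/mol, are about the same. For the other two groups, the barrier in electronic energy above the separated molecules at ωB97M-V/def2-TZVP//B3LYP-D3(BJ)/def2-SVP in the gas phase for the cyclopropyl member, 11.8 kcal/mol, is higher than that for the vinyl member, 10.4 kcal/mol. The calculation places all four barriers within a range of 1.4 kcal/mol between the lowest and the highest value of the barrier in electronic energy above the separated molecules at ωB97M-V/def2-TZVP//B3LYP-D3(BJ)/def2-SVP in the gas phase in the series.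

Which other quantity changes from member to member? Take the reaction energy, for the step that turns two molecules into one fused product. In rising order of the reaction energy in electronic energy between the separate, relaxed molecules of the two sides at ωB97M-V/def2-TZVP//B3LYP-D3(BJ)/def2-SVP in the gas phase: the vinyl member, -56.7 kcal/mol; the isopropyl member, -54.8 kcal/mol, and the 2-furyl member, -54.3 kcal/mol, about the same; the cyclopropyl member, -52.6 kcal/mol.

The geometry and the charges of the saddle points remain. Charges are IAO charges and bond orders are Wiberg bond orders in the IAO basis, at B3LYP-D3(BJ)/def2-SVP. Across the series, the transition state is early in all four members. The optimised structures have C1-C2 at 2.14 Å and O3-C5 at 2.27 Å at the transition state of the isopropyl member and C1-C2 at 2.14 Å and O3-C5 at 2.25 Å at the transition state of the 2-furyl member. For the other two groups, the calculation has C1-C2 at 2.17 Å and O3-C5 at 2.26 Å at the transition state of the vinyl member and C1-C2 at 2.12 Å and O3-C5 at 2.27 Å at the transition state of the cyclopropyl member. Which of the two new bonds has come further? At the transition state of the isopropyl member, O3-C5 is less advanced than C1-C2, and C1-C2 is further along than O3-C5 at the transition state of the cyclopropyl member.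

The contact between the carbonyl oxygen and the ring carbon can also be read through its charges. The oxygen carries -0.45 e on O3 at the transition state of the isopropyl member and -0.45 e on O3 at the transition state of the 2-furyl member. Its charge in the other two groups is -0.45 e on O3 at the transition state of the vinyl member and -0.46 e on O3 at the transition state of the cyclopropyl member. At the partner's side of that contact, the ring carbon carries -0.05 e on C5 at the transition state of the isopropyl member and -0.04 e on C5 at the transition state of the 2-furyl member. For the remaining two groups, the calculation has -0.05 e on C5 at the transition state of the vinyl member and -0.05 e on C5 at the transition state of the cyclopropyl member.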